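What sits at the reacting atoms? In `C1CC1[C@@H:2]([CH:1]=[CH2:4])[S:3][C:5]#[N:6]`, C2 bears a cyclopropyl ring, a hydrogen and the sulfur S3, and it is bonded to C1 of a terminal vinyl group whose methylene end is C4. S3 carries the cyano group, made up of C5 and N6.

What stands on the other side? The product `C1CC1/[CH:2]=[CH:1]\[CH2:4][N:6]=[C:5]=[S:3]` is an open chain: the cyclopropyl ring sits on the alkene carbon C2, the alkene is drawn cis, and the methylene carbon C4 carries the isothiocyanate group through N6. The stereocentre drawn at C2 in the reactant is gone.

As drawn, from left to right, this step is a [3,3]-sigmatropic rearrangement of an allylic cyanate or thiocyanate to an isocyanate or isothiocyanate.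

Which bonds differ between the two sides? N6-C4 is new, and S3-C2 is lost. C2-C1 rises to a double bond, and C1-C4 drops to a single bond. C5-S3 rises to a double bond, and the triple bond N6-C5 drops to a double bond.

Each reaction energy is taken between the reactant and the product, each at its lowest located minimum; both levels are run on one set of geometries, from B3LYP-D3(BJ)/def2-SVP; all energies are electronic energies in the gas phase.

This step's reaction energy reads -12.9 kcal/mol at B3LYP-D3(BJ)/def2-SVP and -4.0 kcal/mol at ωB97M-V/def2-TZVP: the reaction energy shifts by +8.9 kcal/mol.

Among the 378 steps counted for this class, the median shift is +5.6 kcal/mol, with eight of ten between +2.3 kcal/mol and +8.8 kcal/mol; this step, one of those counted, lies over that span.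

On a further step of the class, the reaction energy at ωB97M-V/def2-TZVP is estimated as the one at B3LYP-D3(BJ)/def2-SVP plus 5.6 kcal/mol, with a margin of 3.3 kcal/mol, as far as that span reaches from the median; such a margin covers the move from one level to the other and says nothing of the error left at the second.

Applied to this step, the rule turns -12.9 kcal/mol into -7.3 kcal/mol (plus 5.6 kcal/mol); the value computed at ωB97M-V/def2-TZVP is -4.0 kcal/mol; the difference, 3.3 kcal/mol, is inside the margin; a step beyond the span's end nearer the median can still lie inside the margin, which is the span's longer side.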